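Exam question: follow the step `C[N-:7][N+:5]#[C:6]C(F)(F)F.CC(C)C[C:2]#[CH:3]>>CC(C)C[c:2]1[n:7](C)[n:5][c:6](C(F)(F)F)[cH:3]1` from the reactant end to the product end, and say where its transition state lies and in what sequence the new bonds come in.

In `C[N-:7][N+:5]#[C:6]C(F)(F)F`, C6 bears the trifluoromethyl group and is drawn with a triple bond to N5, which carries the formal positive charge. N7 is joined to N5 and bears a methyl group and the formal negative charge. In `[CH:3]#[C:2]CC(C)C` the triple bond lies between C2 and C3: C3 is the terminal carbon and holds one hydrogen, and C2 bears the isobutyl group through its methylene carbon. As drawn, from left to right, this step is a 1,3-dipolar cycloaddition of a nitrile imine to an alkyne.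

Two bonds form, C6-C3 and N7-C2, and each joins one end of the chain N7, N5, C6 to one carbon of the alkyne. The product `CC(C)C[c:2]1[cH:3][c:6](C(F)(F)F)[n:5][n:7]1C` holds a ring of five atoms, in the sequence N7, N5, C6, C3, C2. In that ring the trifluoromethyl group sits on C6, the methyl group on N7 and the isobutyl group on C2, and C3 keeps its hydrogen. The isobutyl group and the methyl group therefore stand on neighbouring ring atoms.

The drawings leave the path itself open, and the calculation has to take over here. Here the level is B3LYP-D3(BJ)/def2-SVP in the gas phase, energies are told in electronic energy and a barrier is measured from the complex of the two partners, save where something else is named. Bond orders are Wiberg bond orders in the IAO basis.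

Where does the transition state lie? 18% of the stretch of the path in which the bonds change lies before the transition state. The bonds to look at there are C6-C3 and N7-C2: at 18% of the stretch of the path in which the bonds change, the electronic energy at B3LYP-D3(BJ)/def2-SVP in the gas phase is 11.9 kcal/mol above the complex of the two partners, with C6-C3 at 2.28 Å (bond order 0.23), N7-C2 at 2.59 Å (0.14).

How high is the barrier? The calculation gives an 11.9 kcal/mol barrier above the complex of the two partners, in electronic energy at B3LYP-D3(BJ)/def2-SVP in the gas phase. Beside it stands a 13.1 kcal/mol barrier above the complex of the two partners, in electronic energy at ωB97M-V/def2-TZVP//B3LYP-D3(BJ)/def2-SVP in the gas phase.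

How far along their change do the two forming bonds stand at the transition state? At the transition state the two forming bonds stand, on average, at 14% of their change in bond order; under 40% counts as early and over 60% as late, so it is early; the per cent of the stretch measures something else, the place on the way.

Do C6-C3 and N7-C2 change together or one after the other? Along the path C6-C3 changes before N7-C2.

At what place does each of them reach the middle of its change? C6-C3 reaches half of its change at 40% of the stretch of the path in which the bonds change, and N7-C2 reaches half of its change at 59% of that stretch. The path runs in one stage.

The pair C6-C3 and N7-C2 comes up once more at the far side of the stretch: at 99% of the stretch of the path in which the bonds change, the electronic energy at B3LYP-D3(BJ)/def2-SVP in the gas phase is 79.4 kcal/mol below the complex of the two partners, with C6-C3 at 1.44 Å (bond order 1.26), N7-C2 at 1.48 Å (1.16). The path goes on beyond the point at 99% of that stretch: the energy there is still 26.7 kcal/mol above the minimum at the product end of the path. The step comes out with a -106.1 kcal/mol reaction energy between the minima at the two ends of the path, in electronic energy at B3LYP-D3(BJ)/def2-SVP in the gas phase.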